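A: On seeing the structures, the forecaster thought about the acetyl group on the ring. The drawing is this: `C[C:5](=O)[C@@:9]1(C)[CH:8]=[CH:2][C:4](F)=[CH:6]1>>C[C:5](=O)[C@@H:8]1[C:9](C)=[CH:6][C:4](F)=[CH:2]1`. As drawn, from left to right, this step is a [1,5]-sigmatropic shift of an acyl group around a cyclopentadiene ring.

B: Which atoms take part, going by the drawing alone?

A: The ring has five carbons. C9 carries the methyl group and the acetyl group, and C5 is the carbonyl carbon of that acetyl group. C8 is the ring neighbour of C9 and bears a hydrogen. C5-C8 forms and C5-C9 breaks. The carbonyl oxygen keeps its bond to C5. C9-C6 and C2-C4 are drawn single on the left and double on the right, while C8-C2 and C4-C6 are drawn double on the left and single on the right.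

B: What was the reasoning on the height of the climb?

A: The forecaster reasoned that an acyl carbon should migrate more readily than an alkyl carbon. It thought that the electrophilic carbonyl carbon could accept electron density from the diene terminus while still attached to C9. The forecaster judged that the barrier should lie below that of an alkyl shift and above that of a hydrogen shift.

B: And what should the saddle point look like?

A: The forecaster pictured a bridged arrangement with C5 partly bonded to both C8 and C9. Both partial bonds should be long and close to equal in length.

B: Would anything tip that balance?

A: The forecaster argued that the product should lie below the reactant, because the methyl group would pass from a quaternary centre to a trisubstituted alkene. It reasoned that the saddle point should then be displaced slightly toward the reactant, with C5-C9 slightly shorter than C5-C8. The forecaster concluded that the transition state should still be central.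

B: Let us go to the calculation, and to the climb.

A: Here the level is ωB97M-V/def2-TZVP//B3LYP-D3(BJ)/def2-SVP in the gas phase, energies are told in free energy (harmonic, 1 M) and a barrier is measured from the reactant at its lowest located minimum, save where something else is named. The calculation arrives at a 21.9 kcal/mol barrier at ωB97M-V/def2-TZVP//B3LYP-D3(BJ)/def2-SVP in the gas phase, in free energy (harmonic, 1 M), above the reactant at its lowest located minimum. The blind forecast of 26.0 kcal/mol for the barrier in free energy (harmonic, 1 M) above the reactant at its lowest located minimum at ωB97M-V/def2-TZVP//B3LYP-D3(BJ)/def2-SVP in the gas phase came out 4.1 kcal/mol too high.

B: How do the two ends of the path compare?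

A: The step comes to a -3.5 kcal/mol reaction energy at ωB97M-V/def2-TZVP//B3LYP-D3(BJ)/def2-SVP in the gas phase, in free energy (harmonic, 1 M), between the reactant and the product, each at its lowest located minimum.

B: Is there anything on the way between those ends?

A: The path has a single stage.

B: Then take the bond that breaks.

A: The path opens with a C5-C9 distance of 1.56 Å at the reactant end of the path. The optimised saddle structure has a C5-C9 distance of 1.93 Å at the transition state. The forecast of 2.08 Å for C5-C9 came out 0.15 Å too long, which counts as a hit.

B: Now the bond that forms.

A: That same structure has a C5-C8 distance of 1.93 Å. The forecast of 2.20 Å for C5-C8 came out 0.27 Å too long. C5-C8 at the transition state, 1.93 Å, and C5-C9, 1.93 Å, are about the same.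

B: Where does the new bond finish?

A: With a C5-C8 distance of 1.54 Å at the product end of the path.

B: What is happening to the bonding at the saddle point?

A: By bond order is meant the Wiberg bond order in the IAO basis, by charge the IAO charge, at B3LYP-D3(BJ)/def2-SVP. The bridge carries C5-C8 with a bond order of 0.41 at the transition state and C5-C9 with a bond order of 0.41. Around the ring, the bonds drawn single in the reactant stand as C9-C6 with a bond order of 1.30 and C2-C4 with a bond order of 1.37. Those drawn double in the reactant stand as C8-C2 with a bond order of 1.35 and C4-C6 with a bond order of 1.40.

B: And the charges on the three atoms at the bridge, taken atom by atom?

A: The migrating carbon goes from C5 with a charge of 0.39 e at the reactant end of the path to C5 with a charge of 0.39 e at the transition state. The carbon it leaves goes from C9 with a charge of -0.01 e at the reactant end of the path to C9 with a charge of 0.02 e at the transition state. The carbon it reaches goes from C8 with a charge of -0.13 e at the reactant end of the path to C8 with a charge of -0.15 e at the transition state.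

B: Last question: how far along the path does the saddle point stand?

A: C5-C9 has made 55% of its change in bond order, and C5-C8 has made 43% of its change in bond order. On average the two forming and breaking bonds stand at 49% of their change in bond order. The blind forecast that the transition state would be central holds: the saddle point is central.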